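Take `COC(=O)[C:8]1=[C:10](C2CCC2)[N:6](C)[C:9](=[O:7])[C:3]1=[O:2]>>COC(=O)[C:8](/[C:10](C1CCC1)=[N:6]/C)=[C:3]=[O:2].[C-:9]#[O+:7]`: the bonds to be broken are N6-C9 and C9-C3, and you will find no bond to be made between atoms that were apart. As drawn, from left to right, this step is a loss of carbon monoxide from a pyrrole-2,3-dione to an imidoylketene. What is the reactant? It is a ring of five atoms, N6, C9, C3, C8 and C10, with a double bond between C8 and C10. N6 bears a methyl group and is bonded to C9 and C10 inside the ring. C9 is a carbonyl carbon with O7, and C3, its neighbour, is a carbonyl carbon with O2, so two adjacent carbonyl groups stand in the ring. C8 bears the ester group, and C10 bears the cyclobutyl group. What leaves the ring? C9 leaves, taking O7 with it. It has one bond to N6 and one to C3, and both break, so the ring opens and C9 departs as carbon monoxide, `[C-:9]#[O+:7]`. C9-O7 rises to a triple bond in that molecule. And the four ring atoms that remain? Look along the chain they now form. N6-C10 rises to a double bond, C8-C10 drops to a single bond, and C3-C8 rises to a double bond. What is new in `C/[N:6]=[C:10](/[C:8](=[C:3]=[O:2])C(=O)OC)C1CCC1`? N6 now bears its methyl group and a double bond to C10, and C3 now bears just two partners, O2 and C8, with a double bond to each.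

Both barriers are electronic energies in the gas phase, counted from the reactant at its lowest located minimum, on geometries from B3LYP-D3(BJ)/def2-SVP. At B3LYP/def2-SVP this step's barrier is 48.6 kcal/mol, at B3LYP-D3(BJ)/def2-SVP 47.5 kcal/mol: a move by -1.1 kcal/mol. Over 125 steps of the class, computed alike, that change has a median of -0.6 kcal/mol; its middle eight tenths run from -1.1 kcal/mol to -0.2 kcal/mol: this step lies at the lower edge of that span. What to allow for on a next step of this class computed alike: 0.5 kcal/mol around the barrier at B3LYP/def2-SVP with the class's median added, as in eight of ten or more of these steps. This step's own sum, 48.0 kcal/mol, misses its barrier at B3LYP-D3(BJ)/def2-SVP by 0.5 kcal/mol: within the allowance; with nothing added the two barriers lie 1.1 kcal/mol apart; this step is itself among the 125 steps counted.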